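Look at the two molecules as drawn, `COCC[S:1]C.C1CC1[CH2:2][Cl:9]>>COCC[S@+:1](C)[CH2:2]C1CC1.[Cl-:9]`. S1 carries a methyl group and a methoxyethyl chain, and the ether oxygen of that chain stands two carbons away from S1. C2 is a methylene carbon that bears Cl9 and a cyclopropyl group.

Which bonds must change? S1-C2 forms and C2-Cl9 breaks, so you go from two neutral molecules to a sulfur cation and a chloride anion. As drawn, from left to right, this step is a bimolecular alkylation of a sulfide by an alkyl halide to a sulfonium salt.

What can you reason out from the structures alone? Think of a forecaster who saw nothing else. The forecaster reasoned that the ether oxygen would pull slightly on S1 by induction and make the sulfur a little less nucleophilic. It thought the effect would be small. The forecaster expected the cyclopropyl group to leave the backside of C2 open. The bent bonds of the ring should give a little stabilisation to a partial positive charge at C2. That should lower the barrier somewhat. The forecaster judged chloride a reasonable leaving group and the neutral sulfide a good nucleophile. The forecaster reasoned that creating two charges from neutral molecules would carry a cost. Solvation should offset that cost only partly, and the forecaster expected an endothermic reaction.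

Now let us put numbers on the step. What follows is electronic energy at ωB97M-V/def2-TZVP on geometries from B3LYP-D3(BJ)/ma-def2-SVP (with p functions on hydrogen) in a conductor-like polarizable continuum model of acetonitrile wherever nothing else is named, with each barrier counted from the separated molecules; the geometries were optimised in that medium too. How high is the barrier, then? The calculation gives a 19.6 kcal/mol barrier in electronic energy above the separated molecules at ωB97M-V/def2-TZVP//B3LYP-D3(BJ)/ma-def2-SVP (with p functions on hydrogen) in a conductor-like polarizable continuum model of acetonitrile. The blind forecast of 22.0 kcal/mol for the barrier in electronic energy above the separated molecules at ωB97M-V/def2-TZVP//B3LYP-D3(BJ)/ma-def2-SVP (with p functions on hydrogen) in a conductor-like polarizable continuum model of acetonitrile lies 2.4 kcal/mol over the calculated value.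

That is one way of quoting this saddle point, and you will now meet several others. What happens when you keep the structures and change only the level of theory? With the saddle point and the minima on both sides kept as optimised at B3LYP-D3(BJ)/ma-def2-SVP (with p functions on hydrogen), the barrier in electronic energy above the separated molecules in a conductor-like polarizable continuum model of acetonitrile comes to 9.8 kcal/mol at B3LYP-D3(BJ)/ma-def2-SVP (with p functions on hydrogen), 12.7 kcal/mol at B3LYP-D3(BJ)/def2-TZVP, 17.3 kcal/mol at PBE0-D3(BJ)/def2-TZVP, 19.6 kcal/mol at ωB97X-D/def2-TZVP and 19.6 kcal/mol at ωB97M-V/def2-TZVP.

And what about the medium? Three comparisons speak to it. First, going from the gas phase to a conductor-like polarizable continuum model of dichloromethane at B3LYP-D3(BJ)/ma-def2-SVP (with p functions on hydrogen), both on the geometries optimised in a conductor-like polarizable continuum model of acetonitrile, in electronic energy, lowers the barrier, counted from the separated molecules, by 10.3 kcal/mol. Next, going from the gas phase to a conductor-like polarizable continuum model of acetonitrile at B3LYP-D3(BJ)/ma-def2-SVP (with p functions on hydrogen), both on the geometries optimised in a conductor-like polarizable continuum model of acetonitrile, in electronic energy, lowers the barrier, counted from the separated molecules, by 11.6 kcal/mol. Last, going from the gas phase to a conductor-like polarizable continuum model of water at B3LYP-D3(BJ)/ma-def2-SVP (with p functions on hydrogen), both on the geometries optimised in a conductor-like polarizable continuum model of acetonitrile, in electronic energy, lowers the barrier, counted from the separated molecules, by 11.9 kcal/mol.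

Where does the step lead? The path closes with a reaction energy of -6.0 kcal/mol in electronic energy between the minima at the two ends of the path at ωB97M-V/def2-TZVP//B3LYP-D3(BJ)/ma-def2-SVP (with p functions on hydrogen) in a conductor-like polarizable continuum model of acetonitrile. The step also has a reaction energy of -1.8 kcal/mol in electronic energy between the separate, relaxed molecules of the two sides at ωB97M-V/def2-TZVP//B3LYP-D3(BJ)/ma-def2-SVP (with p functions on hydrogen) in a conductor-like polarizable continuum model of acetonitrile. The blind forecast of 6.0 kcal/mol for the reaction energy in electronic energy between the separate, relaxed molecules of the two sides at ωB97M-V/def2-TZVP//B3LYP-D3(BJ)/ma-def2-SVP (with p functions on hydrogen) in a conductor-like polarizable continuum model of acetonitrile lies 7.8 kcal/mol over the calculated value.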